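Bonds to make and break in `Clc1ccccc1-c1cnc[c:8]([N:1]=[N+:6]=[N-:2])[n:3]1>>Clc1ccccc1-c1cnc[c:8]2[n:1][n:6][n:2][n:3]12`: N3-N2 has to form, and no bond has to break. N3 is the ring nitrogen bonded to C8, and the azide chain hangs on that same carbon: N1 is bonded to C8, N6 stands in the middle with the formal positive charge, and N2 is the end atom with the formal negative charge. The chain from N3 through C8, N1 and N6 ends at N2, so the new bond closes a ring. The drawn product has a five-membered ring of four nitrogens and one carbon, fused to the six-membered ring, and it carries no formal charges. C8-N1 gains double-bond character. The chlorophenyl group stays on the ring carbon bonded to N3, drawn alike on both sides.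

The step drawn here, read from left to right, is an azide-tetrazole ring closure.

The calculation located the saddle point and the minima on both sides at B3LYP-D3(BJ)/def2-SVP, in gas phase; every other level in these notes is a single point on those geometries. Open questions: how high is the saddle point, how far does that number differ from level to level, and where does the product land against the reactant at each level? Unless the sentence names something else, read every energy as electronic energy at B3LYP-D3(BJ)/def2-SVP in the gas phase and every barrier as measured from the reactant at its lowest located minimum.

Shifts come before barriers. Begin with the same basis set and the dispersion term removed: in electronic energy in the gas phase, the change from B3LYP-D3(BJ)/def2-SVP to B3LYP/def2-SVP//B3LYP-D3(BJ)/def2-SVP raises the barrier, counted from the reactant at its lowest located minimum, by 1.1 kcal/mol. Then the basis set changes: in electronic energy in the gas phase, the change from B3LYP-D3(BJ)/def2-SVP to B3LYP-D3(BJ)/def2-TZVP//B3LYP-D3(BJ)/def2-SVP moves the barrier, counted from the reactant at its lowest located minimum, by 0.3 kcal/mol: the two values count as about the same. A different functional comes next, on the original basis set: in electronic energy in the gas phase, the change from B3LYP-D3(BJ)/def2-SVP to PBE0-D3(BJ)/def2-SVP//B3LYP-D3(BJ)/def2-SVP moves the barrier, counted from the reactant at its lowest located minimum, by 0.3 kcal/mol: the two values count as about the same. That functional also gets the other basis set: in electronic energy in the gas phase, the change from B3LYP-D3(BJ)/def2-SVP to PBE0-D3(BJ)/def2-TZVP//B3LYP-D3(BJ)/def2-SVP moves the barrier, counted from the reactant at its lowest located minimum, by 0.9 kcal/mol: the two values count as about the same. One functional remains: in electronic energy in the gas phase, the change from B3LYP-D3(BJ)/def2-SVP to ωB97X-D/def2-SVP//B3LYP-D3(BJ)/def2-SVP raises the barrier, counted from the reactant at its lowest located minimum, by 1.7 kcal/mol.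

Turning to the height of the saddle point in the same order, the barrier in electronic energy above the reactant at its lowest located minimum in the gas phase, always with the saddle point and the minima on both sides as optimised at B3LYP-D3(BJ)/def2-SVP, comes to 21.4 kcal/mol at B3LYP-D3(BJ)/def2-SVP, 22.5 kcal/mol at B3LYP/def2-SVP, 21.1 kcal/mol at B3LYP-D3(BJ)/def2-TZVP, 21.7 kcal/mol at PBE0-D3(BJ)/def2-SVP, 20.5 kcal/mol at PBE0-D3(BJ)/def2-TZVP and 23.1 kcal/mol at ωB97X-D/def2-SVP.

The remaining question is the energy of the product against the reactant. The calculation gives a 3.8 kcal/mol reaction energy in electronic energy between the reactant and the product, each at its lowest located minimum at B3LYP-D3(BJ)/def2-SVP in the gas phase. Next to it stands a 5.4 kcal/mol reaction energy in electronic energy between the reactant and the product, each at its lowest located minimum at B3LYP/def2-SVP//B3LYP-D3(BJ)/def2-SVP in the gas phase. Then comes a 3.1 kcal/mol reaction energy in electronic energy between the reactant and the product, each at its lowest located minimum at B3LYP-D3(BJ)/def2-TZVP//B3LYP-D3(BJ)/def2-SVP in the gas phase. The list continues with a -0.4 kcal/mol reaction energy in electronic energy between the reactant and the product, each at its lowest located minimum at PBE0-D3(BJ)/def2-SVP//B3LYP-D3(BJ)/def2-SVP in the gas phase. After that comes a -2.3 kcal/mol reaction energy in electronic energy between the reactant and the product, each at its lowest located minimum at PBE0-D3(BJ)/def2-TZVP//B3LYP-D3(BJ)/def2-SVP in the gas phase. The final entry is a -0.4 kcal/mol reaction energy in electronic energy between the reactant and the product, each at its lowest located minimum at ωB97X-D/def2-SVP//B3LYP-D3(BJ)/def2-SVP in the gas phase.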